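A: `C[C:1](C)=[CH2:4].O=[CH:2][NH:6]O>>C[C:1](C)([CH:2]=O)[CH2:4][NH:6]O` is the first reaction, and `O[CH:11]=[CH2:8].CC[CH:10]=O>>CC[C:10](=O)[CH2:8][CH2:11]O` is the second. From electronic energy to free energy, how do the barriers of the alkene's insertion into the carbon-nitrogen bond of the formamide and of the enol's insertion into the carbon-hydrogen bond of the aldehyde stand to each other?

B: Begin with the alkene of the first reaction, at C1 and C4.

A: The alkene is `C[C:1](C)=[CH2:4]`, with the double bond C1-C4. C1 carries two methyl groups and no hydrogen, and C4 is a methylene end. Its partner, `O=[CH:2][NH:6]O`, is a formamide with a hydroxyl group on nitrogen. C2 is the formyl carbon: it is double-bonded to oxygen and bears its hydrogen. N6 bears a hydrogen and the hydroxyl group, and N6-C2 is the amide bond.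

B: Now trace N6 through to the product.

A: N6-C2 breaks and C4-N6 forms. The nitrogen keeps its hydrogen and its hydroxyl group and ends on the methylene carbon. In the same step C1-C2 forms, and C1-C4 drops to a single bond. Two bonds form and one breaks. The product is `C[C:1](C)([CH:2]=O)[CH2:4][NH:6]O`. C1 now has four carbon neighbours: the two methyl groups, the formyl carbon C2 and the methylene carbon C4. At the end there is an aldehyde group where the amide stood, and a hydroxylamine group on a methylene carbon. The alkene is gone.

B: The oxygen on C2 and the hydroxyl group on N6 stay as drawn.

A: The two methyl groups stay too. Every bond that changes runs among the four atoms C1, C2, C4 and N6. The hydrogens of this reaction sit on the methyl groups, on C4, on C2, on N6 and on the hydroxyl oxygen, and each stays on the atom that holds it at the start.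

B: Now the enol of the second reaction, at C8 and C11.

A: The enol is vinyl alcohol, `O[CH:11]=[CH2:8]`, with the double bond C11-C8. C11 carries the hydroxyl group and a hydrogen, and C8 is a methylene end. Its partner is propanal, `CC[CH:10]=O`. C10 is the aldehyde carbon: it is double-bonded to oxygen and bears the ethyl group and H10.

B: H10 on C10 is the atom to watch.

A: C10-H10 breaks and C11-H10 forms, which carries H10 from the aldehyde carbon to the carbon with the hydroxyl group. In the same step C8-C10 forms, and C11-C8 drops to a single bond. Again two bonds form and one breaks. The product is `CC[C:10](=O)[CH2:8][CH2:11]O`. C10 is now a ketone carbon between the ethyl group and C8, while C8 and C11 are both methylene carbons, and C11 holds the hydroxyl group. At the end there is a ketone and a primary alcohol, two methylene groups apart. The aldehyde and the enol are gone.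

B: Set the two drawings next to each other, starting from the carbonyl group that each partner brings.

A: Each reaction joins a carbon of a carbon-carbon double bond to a carbonyl carbon, and each breaks one bond at that carbonyl carbon. In each drawing the double bond ends as a single bond. In the first reaction a nitrogen group leaves the carbonyl carbon; in the second reaction a hydrogen does. The alkene bears two methyl groups on one carbon, and the new carbon-carbon bond ends on that carbon. The enol bears a hydroxyl group, and its new carbon-carbon bond ends on the methylene end. The carbonyl group of the first reaction is an aldehyde at the end, and that of the second reaction has become a ketone. Across the pair, in the second reaction a hydrogen is among the atoms whose bonds form or break, in the first reaction none is; both start from two molecules and end as one; the two are paired because their electronic barriers lie within 5.0 kcal/mol, their heavy atoms within three, they share no molecule and are not of one class.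

B: The ethyl group on C10 stays as drawn from start to end.

A: All barriers here stand at ωB97M-V/def2-TZVP on geometries from B3LYP-D3(BJ)/def2-SVP in the gas phase; each barrier is counted from the separated molecules. A frequency calculation at B3LYP-D3(BJ)/def2-SVP gives the zero-point and thermal terms; the temperature is 298.15 K. The barrier of the first reaction, kind by kind, in kcal/mol: 48.5 (electronic energy), 50.3 (with zero-point energy), 49.1 (enthalpy), 63.1 (free energy, harmonic, 1 atm), 61.2 (free energy, low modes after Grimme, 1 M). From electronic energy to free energy, the second reaction's barrier in kcal/mol reads 51.1 (electronic energy), 51.5 (zero-point energy added), 50.5 (enthalpy), 63.7 (free energy, harmonic, 1 atm), 62.1 (free energy, low modes after Grimme, 1 M). From 1 atm to 1 M both free-energy barriers fall by 1.9 kcal/mol at 298.15 K (RT ln 24.46): in each reaction two molecules become one saddle point. The low modes' treatment after Grimme moves the first reaction's barrier by about +0.1 and the second's by about +0.3 kcal/mol in the last step, apart from the standard state. In electronic energy the second reaction's barrier is the higher by 2.6 kcal/mol; in free energy (low modes after Grimme, 1 M) the two lie within 1.0 kcal/mol of each other: the gap has closed to within that mark. Zero-point energy changes the first reaction's barrier less the second's by +1.4, the step to enthalpy by -0.2, the step to free energy by +0.8 and the last step by -0.3 kcal/mol: +1.7 kcal/mol in all, from -2.6 kcal/mol in electronic energy to -0.9 kcal/mol in free energy (low modes after Grimme, 1 M); a plus raises the first reaction's barrier against the second's. No other step moves the gap as far as zero-point energy does; in 57 of every 100 pairs of this kind (a hydrogen at the changing bonds in one reaction alone; both from two molecules to one) chosen as this one is, computed alike, in which one step leads at all, the same step leads. Adding zero-point energy moves the second reaction's barrier by +0.4 and the first reaction's by +1.8 kcal/mol: the second reaction's step is the lower.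

B: The bond C10-H10 sits on the aldehyde carbon of propanal, in the second reaction as drawn.

A: Before anything changes the first reaction has eleven bonds to hydrogen as drawn, the second ten. The first reaction has eleven modes above 2,500 cm-1 in the two separate molecules and eleven at the saddle point; the second has ten and nine; in both the first count equals the number of bonds to hydrogen atoms; in the second reaction one bond to hydrogen breaks, C10-H10, and one such mode is missing at the saddle point; in the first reaction none breaks and none is missing. Of the two zero-point steps the modes above 2,500 cm-1 give -0.7 in the first reaction and -4.2 kcal/mol in the second, the lower in the second reaction; all other modes together give +2.5 in the first and +4.6 kcal/mol in the second. What the modes above 2,500 cm-1 take in the second reaction, all other modes together about give back. In this pair, as in 67 of 100 of its kind, the lower zero-point step is that of the reaction with a hydrogen among the atoms whose bonds form or break; here every pair of the kind is counted, whichever step leads, and only the two zero-point steps are compared.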